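The bonds that have to be made in `COC(=O)[N-:2]/[N+:3](C)=[N:1]/C.COC[C:5]#[CH:8]>>COC[C:5]1=[CH:8][N:2](C(=O)OC)[N:3](C)[N:1]1C` are N1-C5 and N2-C8, and no bond has to be broken outright. As drawn, from left to right, this step is a 1,3-dipolar cycloaddition of an azimine to an alkyne. The azimine is an open chain of three nitrogen atoms, N1, N3 and N2, with N3 in the middle. N1 carries a methyl group and is joined to N3 by a double bond. N3 carries a second methyl group and a formal positive charge. N2 carries a methoxycarbonyl group and a formal negative charge, and it is joined to N3 by a single bond. The alkyne is a terminal one: C8 carries a hydrogen atom, C5 carries a methoxymethyl group, and C5-C8 is a triple bond as drawn. The two ends of the nitrogen chain are the atoms that meet the alkyne. N1 bonds to C5, the carbon with the methoxymethyl group, and N2 bonds to C8, the carbon with the hydrogen atom. At the saddle point the reacting atoms N1, N3, N2, C8 and C5 form a ring of five atoms. In the same step N1-N3 drops to a single bond, and C5-C8 drops to a double bond. N3-N2 is drawn as a single bond on both sides of the arrow. The methyl groups, the methoxycarbonyl group and the methoxymethyl group take no part in the bond changes as drawn. The drawn product holds a new five-membered ring of three nitrogen atoms and two carbon atoms. Each nitrogen atom of that ring now bears three single bonds, and the formal charges of the azimine are gone. In this class two molecules meet at the saddle point; level, geometries and harmonic frequencies: B3LYP-D3(BJ)/def2-SVP; ideal gases, 298.15 K, 1 atm each; barriers count from the separated molecules. The Gibbs free energy of activation is the electronic barrier plus the changes in zero-point energy and thermal enthalpy, plus the entropy term, which is minus the temperature times the change in entropy. In electronic energy 5.7 kcal/mol, in free energy 20.0 kcal/mol: this reaction's correction comes to +14.3 kcal/mol. By itself the entropy term is +13.7 kcal/mol: two molecules that moved freely are one unit at the saddle point, and that motion is now vibration. 338 reactions of the class are counted: their median correction is +13.7 kcal/mol, and four of five run from +12.1 kcal/mol to +14.7 kcal/mol; here it lies inside that range. For a further reaction of the class: its electronic barrier plus 13.7 kcal/mol, margin 1.6 kcal/mol: enough in at least four of five counted reactions. For this reaction the sum is 19.4 kcal/mol, the computed barrier 20.0 kcal/mol: a gap of 0.6 kcal/mol, inside the margin.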